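The ring in which the bonds change holds five atoms at the saddle point of `CC[N-:1]/[N+:6](C)=[N:7]/C.COC(=O)[CH:4]=[CH2:3]>>CC[N:1]1[N:6](C)[N:7](C)[C@@H:4](C(=O)OC)[CH2:3]1`: N1, N6, N7, C4 and C3.

What does each molecule bring to that ring? N1, N6 and N7 stand in one chain, with N6 in the middle. N1 carries the ethyl group and a formal negative charge. N6 carries a methyl group and a formal positive charge. N7 carries a methyl group and a double bond to N6. The two formal charges cancel, so this molecule is neutral overall. The other molecule brings the double bond C4-C3: C4 carries the methyl ester group and one hydrogen, and C3 is the methylene end.

Which ends meet? As drawn, the two end nitrogens of the chain each take one carbon of the alkene. N7 joins C4, the carbon with the ester group, and N1 joins C3, the methylene end. So two bonds form: N7-C4 and N1-C3. N7-N6 drops to a single bond, and C4-C3 drops to a single bond.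

What stands at the end of the step? The product is a saturated ring of five atoms, in which the three nitrogens sit side by side and C3 links N1 to C4. Each nitrogen has three single bonds, so no formal charge remains. The ethyl group is still on N1, the methyl groups are still on N6 and N7, and the ester group is still on C4. C4 is now a stereocentre, bearing hydrogen, the ester group, N7 and C3.

What shape does the saddle point take? It is exo, and the ester carbonyl group is s-cis to the reacting double bond C4-C3.

How high is the climb to it?

Energies are electronic, at B3LYP-D3(BJ)/def2-SVP; the barrier is counted from the complex of the two partners; each number in a solvent rests on single points at the gas-phase geometries and is set against the gas phase; 0.5 kcal/mol or less counts as about the same. For this step the calculation gives a barrier of 14.0 kcal/mol in the gas phase. In acetonitrile the conductor-like model raises the barrier by 1.1 kcal/mol and SMD raises it by 1.1 kcal/mol. In toluene the conductor-like model raises the barrier by 0.6 kcal/mol and SMD raises it by 0.3 kcal/mol: the second counts as about the same as in the gas phase. In the conductor-like model the barrier comes out about the same in acetonitrile and in toluene: 0.5 kcal/mol apart.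

By charge is meant the IAO charge. The labelled atoms are N1, N6 and N7 of the nitrogen chain and C4 and C3 of the alkene, and at them N7-C4 and N1-C3 form and N7-N6 and C4-C3 each drop to a single bond. At the transition state the labelled atoms bear 0.27 e less charge, signs aside, than at the reactant end of the path. In every 100 steps computed alike whose labelled atoms bear over 0.10 e less charge, signs aside, at the transition state, acetonitrile in the conductor-like model lowers the barrier in 30, raises it in 35 and leaves it about the same in 35: this step belongs to the 35 with the higher barrier; in SMD acetonitrile raises this step's barrier.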